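The structure `C[C@@H:5]1[C:2](=O)[CH:7]=[C:9]1c1ccccc1` is a four-membered ring that holds one carbonyl group and one carbon-carbon double bond. C2 is the carbonyl carbon. Its two neighbours in the ring are C7, which bears a hydrogen, and C5, which bears the methyl group and a hydrogen. C9 bears the phenyl group; it is joined to C7 by the ring double bond and to C5 by a single bond. The bond between the carbonyl carbon and the methyl-bearing carbon is the one that the drawn reaction cuts:

`C[C@@H:5]1[C:2](=O)[CH:7]=[C:9]1c1ccccc1>>C/[CH:5]=[C:9](\c1ccccc1)[CH:7]=[C:2]=O`

One bond breaks here and none forms. C2-C5 breaks and the ring is gone. C2-C7 rises to a double bond, C9-C5 rises to a double bond, and C7-C9 drops to a single bond. In the open chain, C2 carries double bonds to both oxygen and C7. The methyl and phenyl groups stay on their carbons, and no hydrogen moves.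

The fork lies at the new double bond between C5 and C9. Each of these two carbons carries two different groups, and two alkenes can be drawn. The Z-alkene path ends in `C/C=C(/C=C=O)c1ccccc1`. The E-alkene path goes through the same bond changes and ends in `C/C=C(\C=C=O)c1ccccc1`:

`C[C@H:5]1[C:2](=O)[CH:7]=[C:9]1c1ccccc1>>C/[CH:5]=[C:9](/c1ccccc1)[CH:7]=[C:2]=O`

The two products differ in the arrangement at that double bond and nowhere else. The reactants drawn for the two paths are mirror images, but either enantiomer can take either path. The bonds give the two paths no separate names, and the open matters are numerical. Where on each path does the saddle point stand? How far has the breaking bond gone there? How high is each barrier, and do the two barriers differ?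

Here, by bond order is meant the Wiberg bond order in the IAO basis, at B3LYP-D3(BJ)/def2-SVP. The position of the saddle point comes next: the transition state is central in both paths. The bond to look at in both structures is the breaking one, C2-C5. The two paths are about the same in the C2-C5 distance and the share of its change in bond order that C2-C5 has made, all at the transition state.

The energies come next, and the setting, unless another is named: electronic energy, ωB97M-V/def2-TZVP//B3LYP-D3(BJ)/def2-SVP, the gas phase; a barrier is measured from the reactant at its lowest located minimum. The two ends of the paths are the place to start. The reaction energy in electronic energy between the reactant and the product, each at its lowest located minimum at ωB97M-V/def2-TZVP//B3LYP-D3(BJ)/def2-SVP in the gas phase on the Z-alkene path, 2.1 kcal/mol, and that on the E-alkene path, 1.8 kcal/mol, are about the same.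

Now the saddle points, each counted from the reactant. In the calculation, going from the Z-alkene path to the E-alkene path raises the barrier in electronic energy above the reactant at its lowest located minimum at ωB97M-V/def2-TZVP//B3LYP-D3(BJ)/def2-SVP in the gas phase by 3.4 kcal/mol, from 28.0 kcal/mol to 31.4 kcal/mol. With both barriers in place, the verdict can be stated: the Z-alkene path is favoured over the E-alkene path, of the paths computed.

The energies of the geometry optimisations give a second pair of barriers for the same two saddle points. For comparison, the barrier in electronic energy above the reactant at its lowest located minimum at B3LYP-D3(BJ)/def2-SVP in the gas phase on the Z-alkene path, 25.2 kcal/mol, is lower than that on the E-alkene path, 28.5 kcal/mol.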